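What could the forecaster see? It saw the structures, the bonds that change, the level and the medium, and it saw no number of the calculation: no barrier, no distance, no bond order. The step as drawn is `C[N:8]([CH:4]=O)[CH2:1]C>>C/[N:8]=[CH:1]/C.O=[CH2:4]`. One molecule goes in and two come out. C4-H1 forms, C1-H1 breaks, N8-C4 breaks, and C1-N8 rises to a double bond. The reacting atoms C1, H1, C4 and N8 make a ring of four atoms at the transition state. What must a forecast settle from this? It must settle the height of the barrier, the two breaking distances at the saddle point, and where that point lies on the path.

The forecaster reasoned that the hydrogen could not approach C4 straight along the breaking bond. It expected poor overlap between the forming and breaking bonds, and it thought such a shift costly for that reason. The forecaster argued that amide delocalization would be lost as well, since the nitrogen lone pair would have to be withdrawn from the carbonyl. It expected the only help to come from the methyl group on C1. The forecaster judged that a strong amide bond and an alkyl carbon-hydrogen bond would be traded for a weaker aldehyde carbon-hydrogen bond and a carbon-nitrogen pi bond. It concluded that the step should be clearly endothermic and that the transition state should be late. The forecaster pictured C1-H1 as well stretched and N8-C4 as largely severed at that point. The forecaster inferred a definite figure for the barrier and for each of those two lengths.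

Each of these claims needs its own number. Where does H1 stand once the saddle point is reached? The optimised structures have a C1-H1 distance of 1.10 Å at the reactant end of the path and a C1-H1 distance of 1.70 Å at the transition state. The forecast of 1.40 Å for C1-H1 was 0.30 Å too short.

And the other bond that must break? The structures carry an N8-C4 distance of 1.36 Å at the reactant end of the path and an N8-C4 distance of 1.64 Å at the transition state. On the amide bond, the forecast of 2.00 Å for N8-C4 was 0.36 Å too long.

Where has H1 arrived on its way to C4? The saddle point has a C4-H1 distance of 1.29 Å, and the product end has a C4-H1 distance of 1.12 Å at the product end of the path. C4-H1 at the transition state, 1.29 Å, is shorter than C1-H1, 1.70 Å.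

Distances leave open what remains of each bond, and a second measure is needed for that: the charges are IAO charges and the bond orders are of Wiberg's kind, in the IAO basis, at B3LYP-D3(BJ)/def2-SVP. The saddle point carries C4-H1 with a bond order of 0.59 at the transition state, C1-H1 with a bond order of 0.23 and N8-C4 with a bond order of 0.68. The remaining bond shows C1-N8 with a bond order of 1.27.

What do these values mean as distance travelled toward the products? C4-H1 has covered 65% of the way to its product bond order at the transition state, and C1-H1 has covered 76% of the way to its product bond order. N8-C4 has covered 47% of the way to its product bond order. The three forming and breaking bonds have made 63% of their change in bond order on average. As to the position of the saddle point on the path, the blind forecast that the transition state would be late holds: the transition state is late. At the transition state, N8-C4 is less advanced than C1-H1.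

Does the change come in separate stages? Along the path the bonds change in one stage, and along the path C1-H1 and C4-H1 change together.

Energy remains to be asked about. Energies are given in electronic energy at ωB97M-V/def2-TZVP//B3LYP-D3(BJ)/def2-SVP in the gas phase, unless something else is named, and a barrier is counted from the minimum at the reactant end of the path. How far apart do the ends of the path lie? The calculation returns a reaction energy of 36.3 kcal/mol in electronic energy between the minima at the two ends of the path at ωB97M-V/def2-TZVP//B3LYP-D3(BJ)/def2-SVP in the gas phase.

How high is the saddle point? With the saddle point and the minima on both sides kept as optimised at B3LYP-D3(BJ)/def2-SVP, the barrier in electronic energy above the minimum at the reactant end of the path in the gas phase comes to 86.3 kcal/mol at B3LYP-D3(BJ)/def2-SVP, 87.6 kcal/mol at M06-2X/def2-TZVP and 86.5 kcal/mol at ωB97M-V/def2-TZVP. The blind forecast of 68.0 kcal/mol for the barrier in electronic energy above the minimum at the reactant end of the path at ωB97M-V/def2-TZVP//B3LYP-D3(BJ)/def2-SVP in the gas phase was 18.5 kcal/mol too low.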